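Which bonds have to be made and broken in `C/[N:3]=[CH:7]/[C:9](OC(F)(F)F)=[CH:5]\[O:4][SiH:8](C)C>>C[N:3](/[CH:7]=[C:9](/OC(F)(F)F)[CH:5]=[O:4])[SiH:8](C)C`?

The new bond is N3-Si8, and the bond that is lost is O4-Si8. As drawn, from left to right, this step is a 1,5-shift of a silyl group from oxygen to nitrogen.

On the left stands an open chain, an imine at one end and a silyl enol ether at the other. N3 carries a methyl group and is doubly bonded to C7, which bears one hydrogen. C7 is joined by a single bond to C9, the carbon that carries the trifluoromethoxy group, and C9 is doubly bonded to C5. C5 bears one hydrogen and O4, and O4 carries the silicon Si8, which itself holds one hydrogen and two methyl groups. On the right stands another open chain, an aldehyde with C5 as its carbonyl carbon and O4 as its carbonyl oxygen. N3 here has three single bonds, to the methyl group, to C7 and to Si8. On this side N3-C7 drops to a single bond and C7-C9 rises to a double bond. C9-C5 drops to a single bond, and C5-O4 rises to a double bond.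

The comparison is of electronic energies in the gas phase; reaction energies are differences between the reactant and the product, each at its lowest located minimum; the geometries come from B3LYP-D3(BJ)/def2-SVP and stay the same at both levels. At M06-2X/def2-TZVP this step's reaction energy is 1.5 kcal/mol; at ωB97M-V/def2-TZVP it is 0.6 kcal/mol: a shift of -0.9 kcal/mol. Over 66 counted steps of this class, the median shift is -1.4 kcal/mol and eight of ten fall between -2.1 kcal/mol and -0.7 kcal/mol; among those counted, this step lies inside that span. With a further step of this class in hand, take 1.4 kcal/mol off the value at M06-2X/def2-TZVP, and the result estimates its reaction energy at ωB97M-V/def2-TZVP, allowing 0.7 kcal/mol, as far as that span reaches from the median; that margin is on the change of level alone. Worked on this step, 1.5 kcal/mol less 1.4 kcal/mol makes 0.1 kcal/mol; the value computed at ωB97M-V/def2-TZVP is 0.6 kcal/mol; 0.5 kcal/mol apart, inside the margin.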